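In the reactant `C/[CH:4]=[CH:3]\[CH2:5][O:7]/[CH:2]=[CH:9]/C(F)(F)F` an oxygen atom, O7, links two unsaturated arms. On one side stands the methylene carbon C5, joined to C3, which is drawn with a double bond to C4, and C4 carries a methyl group. On the other side O7 is bonded to C2, which is drawn with a double bond to C9, and C9 carries the trifluoromethyl group. The two carbons that must meet each bear one substituent.

What must change to reach `C[C@@H:4]([CH:3]=[CH2:5])[C@@H:9](C(F)(F)F)[CH:2]=[O:7]`? C9-C4 forms. O7-C5 breaks. C2-O7 rises to a double bond, giving the aldehyde group, and C5-C3 rises to a double bond, giving the vinyl end. C9-C2 drops to a single bond, and C3-C4 drops to a single bond. The reacting atoms form a ring of six at the transition state, and the shape followed here is the boat.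

What would one expect from the structures alone? The forecaster reasoned that the trifluoromethyl group would pull electron density away from C9 and so slow the new carbon-carbon bond. It reasoned that the methyl group on C4 would support a partial positive charge on the allyl arm, which should let the carbon-oxygen bond loosen sooner. The breaking bond was therefore expected to change before the forming one. The forecaster thought that the eclipsed boat arrangement, with a substituent on each joining carbon, would push the barrier up. The forecaster judged that the six-membered arrangement would be like neither end, so the transition state should be central. The forecaster pictured a descent from that point directly to the product, so the path should run in one stage.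

Two conventions are needed to follow the path. For the energies, barriers are counted from the minimum at the reactant end of the path; unless something else is named they are given in electronic energy, in the gas phase, at B3LYP-D3(BJ)/def2-SVP. For the bonds, the bond orders are of Wiberg's kind, in the IAO basis.

Where is the top, and where do the two sigma bonds stand there? At the crest of the profile, 40% into the stretch of the path in which the bonds change, the electronic energy at B3LYP-D3(BJ)/def2-SVP in the gas phase stands at 31.1 kcal/mol above the minimum at the reactant end of the path; C9-C4 is 2.47 Å long (bond order 0.25), O7-C5 is 2.03 Å long (0.34). On its place between the two ends: the blind forecast that the transition state would be central holds: judged by how far the bond changes have come, the transition state is central.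

How high is the climb? The path's own top corresponds to a barrier of 31.1 kcal/mol in electronic energy above the minimum at the reactant end of the path at B3LYP-D3(BJ)/def2-SVP in the gas phase. A single-point energy on the same geometries yields a barrier of 37.5 kcal/mol in electronic energy above the minimum at the reactant end of the path at ωB97M-V/def2-TZVP//B3LYP-D3(BJ)/def2-SVP in the gas phase. The blind forecast of 34.0 kcal/mol for the barrier in electronic energy above the minimum at the reactant end of the path at B3LYP-D3(BJ)/def2-SVP in the gas phase came out 2.9 kcal/mol too high.

Do the two bonds change as a pair or in sequence? O7-C5 reaches half of its change at 32% of the stretch of the path in which the bonds change. C9-C4 reaches half of its change at 59% of that stretch. Turning to the sequence, the blind forecast that O7-C5 would change before C9-C4 along the path holds: along the path C9-C4 lags behind O7-C5.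

What remains to look at beyond the top is the closing carbon-carbon contact and what is left between oxygen and the methylene carbon. On the product side, 76% into the stretch of the path in which the bonds change, the electronic energy at B3LYP-D3(BJ)/def2-SVP in the gas phase stands at 20.1 kcal/mol above the minimum at the reactant end of the path; C9-C4 is 2.05 Å long (bond order 0.67), O7-C5 is 2.38 Å long (0.07).

Does anything interrupt the way to the aldehyde? As for the form of the profile, the blind forecast that the path would run in one stage holds: the path runs in one stage.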